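What barrier, and what lengths of the two changing bonds at the saddle point, belong to the step `c1c(Cl)ccc2c(ccnc12)NCCN(Cc1ncccc1)c1nc(c[c:4]([Cl:1])n1)C.C[S-:5]>>n1[c:4](cc(nc1N(Cc1ncccc1)CCNc1c2ccc(Cl)cc2ncc1)C)[S:5]C.[Cl-:1]`? The forecaster saw the structures and the bonds that change: C4-S5 forms and C4-Cl1 breaks. It saw no number from the calculation. In the substrate C4 is a carbon of a six-membered ring with two nitrogen atoms, and it bears Cl1. The same ring carries a methyl group and an amino nitrogen with two side chains. In the methanethiolate the formal negative charge stands on S5. As drawn, the step is an attack by an anionic nucleophile at an aromatic carbon that bears a halogen.

The forecaster reasoned that the ring nitrogens would activate C4 and would carry the negative charge building up in the ring. It also reasoned that the amino group and the methyl group would donate electron density and make the ring less electrophilic. The forecaster judged that chloride would leave readily and that the ring would be only moderately activated. It concluded that the saddle point should lie fairly central. The forecaster expected the sulfur to be well engaged there, with C4-S5 somewhat longer than in the product. It expected C4-Cl1 to be clearly stretched. For the barrier, the forecaster argued that the anion would lose part of its contact with the substrate when the sulfur moved onto the ring. It thought the deactivated ring would raise the barrier, and that the strong nucleophilicity of the bare anion would lower it. It concluded that these effects would partly offset each other.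

Behind both energies and geometries stands OrbMol v2, a neural network potential. Here gas-phase electronic energy is meant, measured from the two partners' complex, where nothing else is named. The step as a whole comes to a -35.3 kcal/mol reaction energy, from the first minimum to the last, the products staying together as one complex. Reaching the saddle point costs a barrier of 6.3 kcal/mol. The blind guess of 14.0 kcal/mol for the barrier lies 7.7 kcal/mol over the calculated value. The path began from one initial conformer.

Now the geometry, and Wiberg bond orders and charges were taken from GFN2-xTB. For the forming bond the calculation places C4-S5 at 2.57 Å at the saddle point. The forecast of 2.21 Å for C4-S5 is 0.36 Å shorter than the calculated value. Next comes C4-S5 at 1.75 Å at the product end. The saddle point also shows a C4-S5 bond order of 0.30 in the transition structure. The methanethiolate has given up charge at the transition state, and the substrate has taken up charge at the transition state.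

The other bond is C4-Cl1. The saddle point has a C4-Cl1 bond order of 0.92 at the transition state. The computed lengths are C4-Cl1 at 1.75 Å at the reactant end and C4-Cl1 at 1.76 Å in the transition state. The forecast of 2.02 Å for C4-Cl1 is 0.26 Å longer than the calculated value. The potential was fitted to ωB97M-V/def2-TZVPD. A correction fitted to DFT on similar steps lowered the energy of the saddle point by three tenths of a kcal/mol.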